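Read the drawing before anything else: `Brc1ccc(/[CH:4]=[CH:2]\[CH2:3][O:7][C:8]#[N:5])cc1>>Brc1ccc([C@@H:4]([N:5]=[C:8]=[O:7])[CH:2]=[CH2:3])cc1`, and the other member, `CC(C)O/[CH:4]=[CH:2]\[CH2:3][O:7][C:8]#[N:5]>>CC(C)O[C@@H:4]([CH:2]=[CH2:3])[N:5]=[C:8]=[O:7]`. In both, C3 carries O7, O7 carries the cyano group (C8 and N5), and C2 joins C3 to the alkene carbon C4. N5-C4 forms and O7-C3 breaks, while C2-C4 drops to a single bond, N5-C8 drops from a triple to a double bond, and C3-C2 and O7-C8 each rise to a double bond. At the transition state of each member the reacting atoms form a ring of six atoms. The one thing that varies is the group on C4: 4-bromophenyl in one member, isopropoxy in the other. So the change sits directly on an atom that gains a bond, with a ring carbon attached to C4 in one member and an oxygen attached in the other.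

What would one expect from that alone? The forecaster reasoned that C4 would take on positive character in the transition state, and that the barrier would hang on how well the group there stabilised it. The forecaster expected the lone pair on the isopropoxy oxygen to stabilise C4 strongly. The forecaster argued that an aryl ring would be a weaker donor than an alkoxy oxygen, and that the bromine would blunt it further. The forecaster assumed that both groups would give up conjugation with the double bond, and that this penalty would roughly cancel. The forecaster concluded that the isopropoxy member would have the lower barrier, and it guessed a size for the gap as well.

The level is ωB97M-V/def2-TZVP//B3LYP-D3(BJ)/def2-SVP in the gas phase, the energies are given in electronic energy and a barrier is counted from the reactant at its lowest located minimum, unless something else is named. On the ordering of the two barriers, the blind forecast that the isopropoxy member would have the lower barrier holds: the barrier in electronic energy above the reactant at its lowest located minimum at ωB97M-V/def2-TZVP//B3LYP-D3(BJ)/def2-SVP in the gas phase for the isopropoxy member, 13.1 kcal/mol, is lower than that for the 4-bromophenyl member, 19.3 kcal/mol. The blind forecast of 3.0 kcal/mol for the gap by which the isopropoxy member would lie below the other, both barriers taken in electronic energy above the reactant at its lowest located minimum at ωB97M-V/def2-TZVP//B3LYP-D3(BJ)/def2-SVP in the gas phase, came out 3.2 kcal/mol too small. Set side by side, the barrier in electronic energy above the reactant at its lowest located minimum at ωB97M-V/def2-TZVP//B3LYP-D3(BJ)/def2-SVP in the gas phase of the 4-bromophenyl member lies 6.2 kcal/mol above that of the isopropoxy member.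

Now the transition state of each member. The group sits on C4, and the bond that closes there is N5-C4. N5-C4 at the transition state of the 4-bromophenyl member, 2.56 Å, is shorter than that bond at the transition state of the isopropoxy member, 2.71 Å. Next comes O7-C3, and with it the overall progress of the two bonds. By bond order is meant the Wiberg bond order in the IAO basis, at B3LYP-D3(BJ)/def2-SVP. The two members are about the same in the O7-C3 distance and the mean share of their change in bond order that the two forming and breaking bonds have made, all at the transition state. Within each structure, at the transition state of the 4-bromophenyl member, N5-C4 is less advanced than O7-C3, and at the transition state of the isopropoxy member, N5-C4 is less advanced than O7-C3. On the position along the path, the transition state is early in both members. How evenly do the two bonds change? The synchronicity at the transition state of the isopropoxy member, 0.26, is smaller than that at the transition state of the 4-bromophenyl member, 0.37. Where does the step end? The reaction energy in electronic energy between the reactant and the product, each at its lowest located minimum at ωB97M-V/def2-TZVP//B3LYP-D3(BJ)/def2-SVP in the gas phase for the 4-bromophenyl member, -25.2 kcal/mol, is lower than that for the isopropoxy member, -23.0 kcal/mol. One check on the energies, from the level that gave the geometries: the barrier in electronic energy above the reactant at its lowest located minimum at B3LYP-D3(BJ)/def2-SVP in the gas phase for the isopropoxy member, 9.3 kcal/mol, is lower than that for the 4-bromophenyl member, 14.5 kcal/mol.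

Does the barrier go along with the N5-C4 distance at the transition state? In this pair the lower barrier in electronic energy above the reactant at its lowest located minimum at ωB97M-V/def2-TZVP//B3LYP-D3(BJ)/def2-SVP in the gas phase goes with the longer N5-C4 distance at the transition state.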